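A: The reaction is `O=[N+]([O-])c1ccc([C@@H:2]2[CH:8]=[CH:4][O:9]2)cc1>>O=[N+]([O-])c1ccc(/[CH:2]=[CH:8]/[CH:4]=[O:9])cc1`, and the bonds that change are O9-C2, O9-C4, C8-C2 and C4-C8.

B: Which of those is cut, and which is made from nothing?

A: O9-C2 breaks. No new connection appears, as every other pair on that list is already bonded in the reactant.

B: What happens to the other three?

A: They change order. O9-C4 rises to a double bond, C8-C2 rises to a double bond, and C4-C8 drops to a single bond.

B: Read the reactant for me. What is joined to what?

A: C2 carries the nitrophenyl group and one hydrogen, and it is bonded to C8 and O9. C8 and C4 share a double bond, and C4 is bonded to O9. That makes a four-membered ring of three carbons and one oxygen. On the benzene ring, the nitro group stands para to C2.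

B: And the product?

A: An open chain. The nitrophenyl group stands on C2, C2 is double-bonded to C8, C8 is single-bonded to C4, and C4 with O9 forms an aldehyde.

B: Does anything enter or leave?

A: Nothing does. Reactant and product are isomers, and C2, C8 and C4 each carry one hydrogen on both sides of the arrow. In the reactant O9 has two carbon neighbours, C2 and C4; in the product it has C4 alone.

B: What becomes of C2 as a stereocentre?

A: It is a stereocentre as drawn in the reactant. In the product it is an alkene carbon, so that stereocentre is gone.

B: How high is the barrier for this one step?

A: No structure was relaxed in a solvent: each number there rests on single points at the gas-phase geometries and is set against the gas phase; energies are electronic, at B3LYP-D3(BJ)/def2-SVP, the barrier counted from the minimum at the reactant end of the path; 0.5 kcal/mol or less counts as about the same. The calculation gives the ring opening a barrier of 18.6 kcal/mol in the gas phase.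

B: The conductor-like model lowers the barrier by 1.1 kcal/mol in acetonitrile and lowers it by 0.6 kcal/mol in toluene.

A: SMD lowers the barrier by 0.8 kcal/mol in acetonitrile and lowers it by 0.4 kcal/mol in toluene: the second counts as about the same as in the gas phase.

B: For each solvent the two continuum models, the conductor-like one and SMD, give barriers within 0.5 kcal/mol of each other.

A: Charges are IAO charges.

B: The labelled atoms are C2, C8, C4 and O9, the ring atoms of the reactant, where O9-C2 breaks, O9-C4 and C8-C2 rise to double bonds, and C4-C8 drops to a single bond.

A: Signs aside, the labelled atoms bear 0.14 e more charge at the transition state than at the reactant end of the path. In every 100 steps computed alike whose labelled atoms bear over 0.10 e more charge, signs aside, at the transition state, acetonitrile in the conductor-like model lowers the barrier in 64, raises it in 15 and leaves it about the same in 21: this step belongs to the 64 with the lower barrier; in SMD acetonitrile lowers this step's barrier.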